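What sits on and next to the reacting atoms in `COC(OC)[C:3]1=[CH:7][CH2:1][O:8][S@@:2](=O)[CH2:6]1>>COC(OC)[C:3]([CH:7]=[CH2:1])=[CH2:6].O=[S:2]=[O:8]`? C3 carries a dimethoxymethyl group, whose carbon holds two methoxy oxygens and one hydrogen. C7 bears one hydrogen, and C1 and C6 bear two hydrogens each. S2 carries a doubly bonded oxygen outside the ring and is drawn with a defined configuration. O8 bears nothing beyond its two ring neighbours, C1 and S2.

The step drawn here, read from left to right, is a retro-hetero-Diels-Alder loss of sulfur dioxide from a sultine to a diene.

What ring does the reactant hold? The sultine `COC(OC)[C:3]1=[CH:7][CH2:1][O:8][S@@:2](=O)[CH2:6]1` is a six-membered ring, running C3, C7, C1, O8, S2, C6 and back to C3. Its one carbon-carbon double bond is C3-C7.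

Which bonds are lost? C6-S2 breaks and C1-O8 breaks in the same step, so the ring opens at two places and the sulfur unit leaves the carbon chain.

What takes their place? C6-C3 rises to a double bond, C7-C1 rises to a double bond, and C3-C7 drops to a single bond. This gives the diene `[CH2:1]=[CH:7][C:3](=[CH2:6])C(OC)OC`, an open chain with methylene ends at C1 and C6 and the dimethoxymethyl group still on C3. O8-S2 rises to a double bond, and S2 stands in `O=S=O` with two doubly bonded oxygens and no drawn configuration.

What do the reacting atoms form at the saddle point? There C3, C7, C1, O8, S2 and C6 form a ring of six atoms, and the shape is endo.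

Barriers from the reactant at its lowest located minimum, in electronic energy, in the gas phase, on geometries optimised at B3LYP-D3(BJ)/def2-SVP. +3.5 kcal/mol: by so much this step's barrier moves from B3LYP-D3(BJ)/def2-SVP, 21.6 kcal/mol, to ωB97M-V/def2-TZVP, 25.1 kcal/mol. Eight of ten of the 96 steps of its class computed alike show a move between +3.5 kcal/mol and +7.9 kcal/mol, with a median of +5.0 kcal/mol: this step lies at the lower edge of that span. Add the class's median to a barrier at B3LYP-D3(BJ)/def2-SVP: in eight of ten or more of these steps the sum lay within 2.9 kcal/mol of the barrier at ωB97M-V/def2-TZVP; on a next step of the class allow for as much. For this step the sum is 26.6 kcal/mol and the barrier at ωB97M-V/def2-TZVP 25.1 kcal/mol: 1.5 kcal/mol apart, within the allowance; without the median added the miss is 3.5 kcal/mol; this step is one of the 96 steps counted.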